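How do these two molecules join, and which atom ends up bonded to which?

Let us take it slowly, beginning with the drawing, `[N-:5]=[N+:3]=[O:1].CCOC(=O)C[C:4]#[CH:6]>>CCOC(=O)C[c:4]1[o:1][n:3][n:5][cH:6]1`, and with what sits at each labelled atom. The step drawn here, read from left to right, is a 1,3-dipolar cycloaddition of nitrous oxide to an alkyne.

On the left stand two molecules. One of them, `[N-:5]=[N+:3]=[O:1]`, is an open chain of three atoms, O1, N3 and N5, joined by two double bonds; N3 carries the formal positive charge, N5 carries the formal negative charge, and O1 carries none. The other, `[CH:6]#[C:4]CC(=O)OCC`, is an ethyl ester whose carbon chain ends in the triple bond C4-C6. C6 carries one hydrogen. C4 carries a methylene group, and that methylene group links it to the carbonyl carbon of the ester group.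

On the right stands one molecule, `CCOC(=O)C[c:4]1[cH:6][n:5][n:3][o:1]1`, with a ring of five atoms, in the order O1, N3, N5, C6, C4, and with no formal charge on any atom. Two bonds are new: O1-C4 forms between the oxygen end of the chain and the carbon bearing the methylene group, and N5-C6 forms between the nitrogen end and the carbon bearing the hydrogen. No atom leaves, and no link between two atoms is gone: O1-N3 drops to a single bond, and C4-C6, triple on the left, is a double bond in the ring when that ring is written with localised bonds.

A reaction energy is the difference between the separate, relaxed molecules of the two sides; the two levels differ in how the energy is computed, not in the structures: the geometries are those of B3LYP-D3(BJ)/def2-SVP; electronic energies in the gas phase are used throughout. At B3LYP-D3(BJ)/def2-SVP this step's reaction energy is -47.6 kcal/mol; at B3LYP-D3(BJ)/def2-TZVP it is -41.8 kcal/mol, a shift of +5.8 kcal/mol. Among the 119 steps counted for this class, the median shift is +5.8 kcal/mol, with eight of ten between +5.3 kcal/mol and +6.3 kcal/mol; this step, one of those counted, lies inside that span. As to a further step of the class, its reaction energy at B3LYP-D3(BJ)/def2-SVP plus 5.8 kcal/mol stands for the one at B3LYP-D3(BJ)/def2-TZVP; 0.5 kcal/mol is the margin, as far as that span reaches from the median; what the margin covers is the shift's spread among the counted steps, not the error of either level. Worked on this step, -47.6 kcal/mol plus 5.8 kcal/mol makes -41.8 kcal/mol: the value at B3LYP-D3(BJ)/def2-TZVP, to the tenth; without the median shift the two values lie 5.8 kcal/mol apart.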